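Two small molecules meet here, and the drawing says what sits at each reacting atom: `CC(C)[N:5]=[N+:2]=[N-:7].COC(=O)[C:6]#[N:4]>>COC(=O)[c:6]1[n:5](C(C)C)[n:2][n:7][n:4]1`. As drawn, from left to right, this step is a 1,3-dipolar cycloaddition of an organic azide to a cyano group.

The azide is isopropyl azide, a chain of three nitrogens. N5 carries the isopropyl group, N2 in the middle carries the formal positive charge, and N7 at the other end carries the formal negative charge and has no substituent. The partner is methyl cyanoformate: the cyano carbon C6 is bonded to the carbonyl carbon of a methyl ester, and N4 at the other end of the triple bond has no substituent. Two bonds form, N5-C6 and N7-N4. They join the two end nitrogens of the azide to the two atoms of the cyano group. C6-N4 is drawn triple in the reactant and is a ring bond in the product, and N5-N2 and N2-N7 are drawn double in the azide and are ring bonds in the product as well. New in the product is a five-membered ring of four nitrogens and one carbon, with the ester on C6 and the isopropyl group on N5.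

The class here is one where two molecules meet at the saddle point; the barriers stand above the separated molecules, and B3LYP-D3(BJ)/def2-SVP, gas phase, supplied energies, geometries and harmonic frequencies. The energy that vibrations keep at absolute zero, the zero-point energy, differs between starting point and saddle point: that difference is added to the electronic barrier. This step's correction, +1.0 kcal/mol, is the barrier with zero-point energy, 15.0 kcal/mol, less the electronic barrier, 14.0 kcal/mol. With 31 of the class's steps counted the median correction is +0.9 kcal/mol; four in five range from +0.7 kcal/mol to +1.1 kcal/mol; the step told here lies inside that range. Expect a further step's barrier with zero-point energy to be its electronic barrier plus 0.9 kcal/mol, with a margin of 0.2 kcal/mol, as in at least four of five counted steps of the class. On this step the rule predicts 14.9 kcal/mol, the calculation finds 15.0 kcal/mol, 0.1 kcal/mol away, inside the margin.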